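`[CH2:5]=[CH:1][CH:3]=[CH2:8].FC(F)[CH:7]=[O:2]`

You have two reactions in front of you, and one change separates them: one hydrogen on C8 of the diene has become a tert-butyl group. Here is the parent reaction as drawn, `[CH2:5]=[CH:1][CH:3]=[CH2:8].FC(F)[CH:7]=[O:2]>>FC(F)[C@@H:7]1[CH2:5][CH:1]=[CH:3][CH2:8][O:2]1`. Now put the substituted diene `CC(C)(C)/[CH:8]=[CH:3]/[CH:1]=[CH2:5]` in place of the parent diene, and keep the same aldehyde, `FC(F)[CH:7]=[O:2]`.

Where does the new group sit? Directly on a reacting atom. Read the labels and you will see that C8-O2 forms at that carbon, while C5-C7 forms at the other end of the diene, and C5 is a methylene end in both members. Two bonds form, and a ring of six atoms closes. Inside that ring C1-C3 rises to a double bond, and C1-C5, C3-C8 and C7-O2 drop to single bonds.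

What should you ask at this point? Three things. What does the group do to the barrier? What happens to the bond on its own carbon? And does the other new bond notice the change at all?

Take the barrier. Energies are given in electronic energy at ωB97M-V/def2-TZVP//B3LYP-D3(BJ)/def2-SVP in the gas phase and a barrier is counted from the separated molecules, unless something else is named. In the calculation, going from the hydrogen member to the tert-butyl member lowers the barrier in electronic energy above the separated molecules at ωB97M-V/def2-TZVP//B3LYP-D3(BJ)/def2-SVP in the gas phase by 3.8 kcal/mol, from 19.5 kcal/mol to 15.7 kcal/mol.

Now look at each transition state, and you can judge for yourself how the two compare. By bond order is meant the Wiberg bond order in the IAO basis, by charge the IAO charge, at B3LYP-D3(BJ)/def2-SVP. Begin where the group stands, with the bond at C8. How long is C8-O2 in each member? C8-O2 at the transition state of the hydrogen member, 2.10 Å, is shorter than that bond at the transition state of the tert-butyl member, 2.17 Å. What charge sits on the carbon of that bond? The charge on C8 at the transition state of the hydrogen member, -0.13 e, is more negative than that at the transition state of the tert-butyl member, 0.02 e. And on its oxygen? The charge on O2 at the transition state of the hydrogen member, -0.44 e, is more positive than that at the transition state of the tert-butyl member, -0.47 e.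

Turn now to the other end of the diene, to C5-C7 and its two carbons. The two members are about the same in the C5-C7 distance, the charge on C5 and the charge on C7, all at the transition state.

Which of the two new bonds has come further in the substituted member? At the transition state of the tert-butyl member, C5-C7 is further along than C8-O2. Where on the path do the two saddle points stand? The transition state is early in both members.

Where does the step end, once the ring is closed? The reaction energy in electronic energy between the separate, relaxed molecules of the two sides at ωB97M-V/def2-TZVP//B3LYP-D3(BJ)/def2-SVP in the gas phase for the hydrogen member, -33.9 kcal/mol, is higher than that for the tert-butyl member, -35.7 kcal/mol.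

One question remains for you. Does the C8-O2 distance at the transition state go along with the barrier in this pair?

In this pair the lower barrier in electronic energy above the separated molecules at ωB97M-V/def2-TZVP//B3LYP-D3(BJ)/def2-SVP in the gas phase goes with the longer C8-O2 distance at the transition state.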